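Notes to self on this ring contraction. The reactant `N[C:3]1=[C:6](O)C[C:1](=O)[NH:5]1` is a five-membered ring. C3 carries an exocyclic amino group and is double-bonded to C6, which carries a hydroxyl group. A methylene group links C6 to C1, the carbonyl carbon, and the ring nitrogen N5, with its one hydrogen, sits between C1 and C3. The product `[H]/[N:5]=[C:3](\N)[C:6]1(O)C[C:1]1=O` is a three-membered carbon ring made of C6, the methylene carbon and C1. C1 keeps its carbonyl oxygen and C6 keeps its hydroxyl group. C3 now hangs outside the ring on C6, still bearing the amino group and double-bonded to N5.

So, reading the drawings: C1-C6 forms. N5-C1 breaks. N5-C3 rises to a double bond. C6-C3 drops to a single bond. The reacting atoms C1, N5, C3 and C6 make a ring of four atoms at the transition state.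

What would one expect from the structures alone? The forecaster reasoned that the amino group, N5 and the hydroxyl group all push electron density toward C6, but it was mistaken about the hydroxyl group, which sits on C6 and pushes π density toward C3. It thought that C6 would attack the carbonyl carbon C1 the way a nucleophile adds to an amide. The forecaster argued that N5 would let go of C1 only once C1 had become tetrahedral, so C1-C6 should change before N5-C1. It therefore pictured a single transition state on a path that would run in two stages, attack and then expulsion of the nitrogen. The forecaster judged that a delocalised amide and enamine would be traded for a much poorer three-membered ketone, so the transition state should be late. It expected the barrier to be costly for the same reasons and committed to a figure for it.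

Now along the computed path. Conventions, stated once: what follows is electronic energy at B3LYP-D3(BJ)/def2-SVP in the gas phase wherever nothing else is named, with each barrier counted from the minimum at the reactant end of the path; bond orders are Wiberg bond orders in the IAO basis.

Start near the reactant end and look at the distance across the ring between C1 and C6 and at the amide bond: 25% into the stretch of the path in which the bonds change, the electronic energy at B3LYP-D3(BJ)/def2-SVP in the gas phase stands at 25.9 kcal/mol above the minimum at the reactant end of the path; C1-C6 is 2.17 Å long (bond order 0.04), N5-C1 is 1.48 Å long (0.96).

Where does the top of the profile lie? The transition state comes at 71% of the stretch of the path in which the bonds change. The climb to it comes out as a barrier in electronic energy above the minimum at the reactant end of the path at B3LYP-D3(BJ)/def2-SVP in the gas phase that comes to 62.9 kcal/mol. A single-point check on the same geometries yields a barrier in electronic energy above the minimum at the reactant end of the path at ωB97M-V/def2-TZVP//B3LYP-D3(BJ)/def2-SVP in the gas phase that comes to 63.5 kcal/mol. On the height, the blind forecast of 48.0 kcal/mol for the barrier in electronic energy above the minimum at the reactant end of the path at B3LYP-D3(BJ)/def2-SVP in the gas phase came out 14.9 kcal/mol too low.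

Next, look at the same two bonds just past the top: 76% into the stretch of the path in which the bonds change, the electronic energy at B3LYP-D3(BJ)/def2-SVP in the gas phase stands at 62.2 kcal/mol above the minimum at the reactant end of the path; C1-C6 is 1.77 Å long (bond order 0.58), N5-C1 is 2.15 Å long (0.25).

How are the two bond changes spread over the path? N5-C1 reaches half of its change at 56% of the stretch of the path in which the bonds change, and C1-C6 reaches half of its change at 69% of that stretch. As to the sequence, the blind forecast that C1-C6 would change before N5-C1 along the path has the numbers leaning against it: they put N5-C1 ahead, though not by enough on every measure for a firm call. Regarding the profile's form, the forecast that the path would run in two stages does not hold: the path has a single stage. The forecast that the transition state would be late holds: judged by how far the bond changes have come, the transition state is late.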